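Which bonds change when this selenoxide comes apart, and how high is the barrier?

Start with the groups on and next to the reacting atoms, as the drawing has them: `C[CH2:7][CH2:2][Se@:3](C)=[O:5]>>C[CH:7]=[CH2:2].C[Se:3][OH:5]`. The selenium atom Se3 carries three groups: a methyl group, the oxygen O5, drawn with a double bond, and the carbon C2.

As drawn, from left to right, this step is a selenoxide syn elimination.

Now take the carbon chain on selenium, atom by atom. C2 is a methylene carbon, bonded to Se3 and to its neighbour C7. C7 is the middle carbon of a propyl chain: it bears a methyl group, the named hydrogen H7 and one unnamed hydrogen. Along the bonds, three atoms separate H7 from O5, and these are C7, C2 and Se3. The reactant therefore holds the hydrogen and the oxygen of this step at the two ends of one short stretch of connected atoms, with the two carbons and the selenium between them. The methyl group on Se3 and the methyl group on C7 stand outside the list of bonds that change.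

Reading the left side against the right, two bonds break: H7-C7 and C2-Se3. The first of these takes the named hydrogen from carbon, and the second separates the selenium from the chain. One molecule gives two. On the right, C7-C2 rises to a double bond in propene, `[CH2:2]=[CH:7]C`, where C2 bears two hydrogens and C7 bears one hydrogen and the methyl group. H7-O5 forms and Se3-O5 drops to a single bond in the selenium product, `C[Se:3][OH:5]`, where Se3 bears its methyl group and O5, and O5 bears the former H7.

Counted from the reactant at its lowest located minimum; in this class one molecule passes through the saddle point; all at B3LYP-D3(BJ)/def2-SVP, geometries and harmonic frequencies too, as an ideal gas at 298.15 K and 1 atm. From electronic to Gibbs free energy a barrier adds three changes: zero-point energy, thermal enthalpy, and entropy times minus the temperature. A correction of -3.3 kcal/mol leads from 18.7 kcal/mol in electronic energy to 15.4 kcal/mol in free energy. 69 reactions of the class are counted: their median correction is -3.6 kcal/mol, and four of five run from -4.3 kcal/mol to -3.0 kcal/mol; here it lies inside that range. What to try on a further reaction of the class: take off 3.6 kcal/mol, allow a margin of 0.7 kcal/mol; at least four cases in five stayed inside that. Here: 18.7 kcal/mol less 3.6 kcal/mol leaves 15.1 kcal/mol, against 15.4 kcal/mol computed: 0.3 kcal/mol apart, inside the margin.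

How often such an estimate holds was counted on some computed cases of the class; for further cases it may hold less often.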